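`[H]/[N:7]=[CH:1]\[CH:3]=[C:5]=O`

A: Start with the bonds. C1-C5 forms and C3-N7 forms. That turns the open chain `[H]/[N:7]=[CH:1]\[CH:3]=[C:5]=O` into the bicycle `O=[C:5]1[CH:3]2[NH:7][CH:1]12`.

B: And the double bonds of the chain?

A: C1-N7 drops to a single bond, and C3-C5 drops to a single bond. The carbonyl oxygen on C5 stays where it is, and N7 keeps its hydrogen.

B: Read me the rings of the product as drawn.

A: C1, C3 and C5 make one three-membered ring. C1, C3 and N7 make the other. The two rings share C1-C3.

B: So two rings close in the same step. How high is the barrier, and how does that number depend on the level named with it?

A: The convention comes before any number: energies are given in electronic energy at B3LYP-D3(BJ)/def2-SVP in the gas phase, unless something else is named, and a barrier is counted from the minimum at the reactant end of the path. The saddle point and the minima on both sides were optimised at B3LYP-D3(BJ)/def2-SVP, and each of the other levels is a single point on those structures.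

B: Then take the shifts, level by level. What does the same functional and basis set without the dispersion term do?

A: Set against B3LYP-D3(BJ)/def2-SVP, B3LYP/def2-SVP//B3LYP-D3(BJ)/def2-SVP moves the barrier, counted from the minimum at the reactant end of the path, by 0.1 kcal/mol, which counts as about the same, both in electronic energy in the gas phase.

B: And the other functional with the triple-zeta basis set?

A: Set against B3LYP-D3(BJ)/def2-SVP, M06-2X/def2-TZVP//B3LYP-D3(BJ)/def2-SVP lowers the barrier, counted from the minimum at the reactant end of the path, by 1.9 kcal/mol, both in electronic energy in the gas phase.

B: Now the barriers themselves, in that order of levels.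

A: In full, with the saddle point and the minima on both sides kept as optimised at B3LYP-D3(BJ)/def2-SVP, the barrier in electronic energy above the minimum at the reactant end of the path in the gas phase comes to 81.8 kcal/mol at B3LYP-D3(BJ)/def2-SVP, 82.0 kcal/mol at B3LYP/def2-SVP and 79.9 kcal/mol at M06-2X/def2-TZVP.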